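Let us put on the board what the forecaster could see, and what not. It had the two drawn structures, the list of bonds that change, the level and the medium. It had no number from any calculation. The reactant is `C=[CH:9][NH:7][C:3](N)=[C:5](C)C` and the product is `[H]/[N:7]=[C:3](\N)[C:5](C)(C)[CH:9]=C`.

We read the drawings ourselves. In the reactant, C9 of the vinyl group is bonded to N7, N7 is bonded to C3, and C3 carries an amino group and a double bond to C5, which bears two methyl groups. In the product, C9 is bonded to C5. So C5-C9 forms and N7-C9 breaks. N7-C3 rises to a double bond, and C3-C5 drops to a single bond. The reacting atoms N7, C3, C5 and C9 form a ring of four atoms at the transition state.

Now the forecaster's reasoning. The forecaster pictured C9 bridging N7 and C5 in a tight arrangement. It reasoned that such a shift could not draw on a cyclic array of six atoms, so the step should be intrinsically costly. The forecaster thought that the nitrogen groups around C3 would give some help through a polarised transition state. The forecaster held that the two methyl groups on C5 would make the approach of C9 harder. On the lengths, it expected both partial bonds to be long and alike, with N7-C9 expected to be somewhat the shorter of the two. The forecaster argued that nitrogen is smaller than carbon and that this bond would be only partly released. The forecaster judged the step to be moderately exothermic and symmetric in character, so the transition state should sit centrally.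

We turn to the geometry of the saddle point, where the calculation gives lengths of 1.82 Å for C5-C9 and 1.56 Å for N7-C9 at the transition state. Before we speak of bond orders, a word on definitions: charges are IAO charges and bond orders are Wiberg bond orders in the IAO basis, at B3LYP-D3(BJ)/def2-SVP on the data set's geometries. On how far each bond has come: C5-C9 has made 64% of its change in bond order at the transition state, and N7-C9 has made 24% of its change in bond order. For the pair as a whole, the two forming and breaking bonds have made 44% of their change in bond order on average.

Next we need the energies, and for these energies are given in electronic energy at B3LYP-D3/TZVP in the gas phase, unless something else is named, and a barrier is counted from the reactant as the data set optimised it on its own. The energies are the RGD1 data set's own, at B3LYP-D3/TZVP; the set assigned the saddle point to this reaction with a trained classifier and reports no path followed from it at a DFT level; bond orders and charges are ours, at B3LYP-D3(BJ)/def2-SVP on the data set's geometries. For the climb the calculation gives a barrier of 58.7 kcal/mol in electronic energy at B3LYP-D3/TZVP in the gas phase (above the reactant as the data set optimised it on its own). Between the two sides it gives a reaction energy of -8.3 kcal/mol in electronic energy at B3LYP-D3/TZVP in the gas phase (between the molecules of the two sides, each as the data set optimised it on its own). For the way back it gives a reverse barrier of 67.0 kcal/mol in electronic energy at B3LYP-D3/TZVP in the gas phase (above the product as the data set optimised it on its own).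

We go through the guesses one by one. On the height: the blind forecast of 44.0 kcal/mol for the barrier in electronic energy at B3LYP-D3/TZVP in the gas phase (above the reactant as the data set optimised it on its own) came out 14.7 kcal/mol too low. On the forming bond: the blind forecast of 2.15 Å for C5-C9 at the transition state came out 0.33 Å too long. On the breaking bond: the forecast of 2.05 Å for N7-C9 came out 0.49 Å too long. On the position of the saddle point: the blind forecast that the transition state would be central holds: the saddle point is central.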